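`Br[C:3]#[N+:5][O-:2].[CH2:9]=[O:8]`

How high is the barrier of this step, and what exactly do we mean by "the barrier"?

Start with the structures. On the left, C3 carries a bromine atom and is triple-bonded to N5, which bears the positive charge, and N5 is joined to O2, which bears the negative charge. In the partner, C9 carries two hydrogens and a double bond to O8. Here is the step as drawn: `Br[C:3]#[N+:5][O-:2].[CH2:9]=[O:8]>>Br[C:3]1=[N:5][O:2][CH2:9][O:8]1`. Reading across the arrow, C3-O8 forms and O2-C9 forms, and these two new bonds tie both ends of the three-atom chain to the carbonyl group. O8-C9 drops to a single bond, and C3-N5 is drawn as a double bond on the right. The ring on the right has five atoms. The bromine stays on C3, both hydrogens stay on C9, and O2 and O8 are now joined through C9.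

The step drawn here, read from left to right, is a 1,3-dipolar cycloaddition of a nitrile oxide to a carbonyl group.

Now to your question. How high is the saddle point between these two ends? What happens to that number when the method of calculation changes and the structures are kept? What happens when a continuum surrounds the molecules? One saddle point can be quoted as several numbers, and each number needs its conditions named.

For what follows, the level is ωB97M-V/def2-TZVP//B3LYP-D3(BJ)/def2-SVP in the gas phase and the energies are given in electronic energy, unless something else is named; a barrier is counted from the separated molecules. This step faces a barrier in electronic energy above the separated molecules at ωB97M-V/def2-TZVP//B3LYP-D3(BJ)/def2-SVP in the gas phase that comes to 9.4 kcal/mol.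

Now keep the structures and change the method of calculation. With the saddle point and the minima on both sides kept as optimised at B3LYP-D3(BJ)/def2-SVP, the barrier in electronic energy above the separated molecules in the gas phase comes to 8.0 kcal/mol at B3LYP-D3(BJ)/def2-SVP, 12.4 kcal/mol at M06-2X/def2-TZVP, 11.6 kcal/mol at ωB97X-D/def2-SVP, 12.6 kcal/mol at ωB97X-D/def2-TZVP and 9.4 kcal/mol at ωB97M-V/def2-TZVP.

Each of those values can also be set against the level that produced the geometries. One comparison runs like this: going from B3LYP-D3(BJ)/def2-SVP to M06-2X/def2-TZVP//B3LYP-D3(BJ)/def2-SVP, in electronic energy in the gas phase, raises the barrier, counted from the separated molecules, by 4.4 kcal/mol. A second keeps the same reference: going from B3LYP-D3(BJ)/def2-SVP to ωB97X-D/def2-SVP//B3LYP-D3(BJ)/def2-SVP, in electronic energy in the gas phase, raises the barrier, counted from the separated molecules, by 3.6 kcal/mol. A third keeps it too: going from B3LYP-D3(BJ)/def2-SVP to ωB97X-D/def2-TZVP//B3LYP-D3(BJ)/def2-SVP, in electronic energy in the gas phase, raises the barrier, counted from the separated molecules, by 4.6 kcal/mol.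

Last, surround the molecules with a continuum. The calculation treats two solvents, each with two models. For the first solvent, going from the gas phase to a conductor-like polarizable continuum model of acetonitrile at B3LYP-D3(BJ)/def2-SVP, in electronic energy, raises the barrier, counted from the separated molecules, by 2.6 kcal/mol. The same solvent with its other model comes next: going from the gas phase to the SMD (solvation model based on density) continuum model of acetonitrile at B3LYP-D3(BJ)/def2-SVP, in electronic energy, raises the barrier, counted from the separated molecules, by 1.4 kcal/mol. Turning to the second solvent, going from the gas phase to a conductor-like polarizable continuum model of toluene at B3LYP-D3(BJ)/def2-SVP, in electronic energy, raises the barrier, counted from the separated molecules, by 1.4 kcal/mol. Its other model completes the set: going from the gas phase to the SMD (solvation model based on density) continuum model of toluene at B3LYP-D3(BJ)/def2-SVP, in electronic energy, moves the barrier, counted from the separated molecules, by 0.7 kcal/mol, which counts as about the same.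

And where does the step lead? The step has a -33.5 kcal/mol reaction energy in electronic energy between the minima at the two ends of the path at B3LYP-D3(BJ)/def2-SVP in the gas phase. It also has a -43.0 kcal/mol reaction energy in electronic energy between the minima at the two ends of the path at ωB97M-V/def2-TZVP//B3LYP-D3(BJ)/def2-SVP in the gas phase.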